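`C1COC([Se:1]C2OCCO2)O1.FC(F)(F)[C:3](=[O:6])[O:7][OH:5]`

The bonds to be made are Se1-O5 and H5-O6, and the bonds to be broken are O5-H5 and O5-O7, in this reaction as drawn: `C1COC([Se:1]C2OCCO2)O1.FC(F)(F)[C:3](=[O:6])[O:7][OH:5]>>C1COC([Se:1](C2OCCO2)=[O:5])O1.FC(F)(F)[C:3]([OH:6])=[O:7]`. As drawn, from left to right, this step is an oxidation of a selenide to the selenoxide by a peracid. Two neutral molecules stand on the left. The selenide `C1COC([Se:1]C2OCCO2)O1` has a single selenium atom, Se1, which links two five-membered dioxolane rings; each ring contains two oxygen atoms, and the link runs through the ring carbon lying between them. The peracid `[O:6]=[C:3]([O:7][OH:5])C(F)(F)F` is trifluoroperacetic acid. Its carbonyl carbon C3 carries the trifluoromethyl group, O6 is the carbonyl oxygen, O7 is the peroxy oxygen joined to C3, and O5 is the terminal peroxy oxygen, which bears H5. Two neutral molecules stand on the right as well: the selenoxide `[O:5]=[Se:1](C1OCCO1)C1OCCO1` and trifluoroacetic acid `[O:7]=[C:3]([OH:6])C(F)(F)F`. The new Se1-O5 bond is drawn as a double bond, and O5 is terminal on selenium, with no formal charge on either atom. The former H5 is now bonded to O6 through the new H5-O6 bond. At C3, the C3-O6 bond drops to a single bond and O7-C3 rises to a double bond. O6 is the hydroxyl oxygen of the acid, and O7 is its carbonyl oxygen. Each reaction energy is the difference between the separate, relaxed molecules of the two sides: what the product side has, less what the reactant side has; in this class two molecules become two others; everything here is at B3LYP-D3(BJ)/def2-SVP in the gas phase, the geometries and harmonic frequencies too. The correction of this step is -0.1 kcal/mol: its reaction energy is -28.1 kcal/mol in electronic energy and -28.2 kcal/mol with zero-point energy. The correction is a change in zero-point energy, the energy that every vibration keeps even at absolute zero: the product side's zero-point energy less the reactant side's. Leaving the class aside and counting all 2,488 computed steps in which two molecules become two others, none larger than 24 non-hydrogen atoms, the middle one of the corrections is +1.2 kcal/mol; four in five stay between -0.2 kcal/mol and +1.8 kcal/mol; for a similar step of a class not counted here the rule by the count of molecules lets the electronic reaction energy stand as the estimate; margin 1.8 kcal/mol. A step run backwards has the opposite correction, though, so that estimate holds only for steps like those counted. Among 48 counted steps of this class the median correction is -0.3 kcal/mol; -0.5 kcal/mol to -0.1 kcal/mol holds four in five; this step lies at the upper end of that range. With the class known, take 0.3 kcal/mol off a further step's electronic reaction energy to get the one with zero-point energy, with a margin of 0.2 kcal/mol, and at least four in five of the counted corrections lie that near the median; both margins are on the correction between the two kinds of energy, neither on the level's own error; a class whose margin is over half of its median (0.2 kcal/mol on 0.3 kcal/mol) settles the correction's sign in four cases of five and leaves its size between -0.5 kcal/mol and -0.1 kcal/mol: the sign carries over, the amount does not. On this step the rule by the count of molecules adds nothing: -28.1 kcal/mol against -28.2 kcal/mol computed, 0.1 kcal/mol apart, inside the count's margin of 1.8 kcal/mol. The class's rule yields -28.1 kcal/mol less 0.3 kcal/mol, that is -28.4 kcal/mol, and leaves 0.2 kcal/mol to the computed -28.2 kcal/mol: inside the class's margin of 0.2 kcal/mol; here the rule by the count of molecules comes nearer.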